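Start with the drawing: `CO[c:9]1[cH:4][cH:3]o[cH:7]1.Fc1cccc(C[CH:8]=[O:6])c1>>CO[C:9]1=[CH:4][C@H:3]2O[C@@H:7]1[O:6][C@H:8]2Cc1cccc(F)c1`. The furan `CO[c:9]1[cH:4][cH:3]o[cH:7]1` carries a methoxy group on C9, and its ring carbons C3 and C7 flank the ring oxygen. The aldehyde `[O:6]=[CH:8]Cc1cccc(F)c1` brings in C8 and O6. C3-C8 and C7-O6 are the two bonds that form, and the reacting atoms make a ring of six atoms in an endo transition state.

The second member keeps the furan and swaps the aldehyde for `[O:6]=[CH:8]CF`. Both aldehydes have a methylene on C8. In the 3-fluorophenyl member that methylene bears the aryl ring, and in the fluoro member it bears fluorine itself. The change sits on the atom next to C8, the aldehyde carbon that takes up the new bond to C3.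

The forecaster reasoned that the fluorine would pull strongly on the carbonyl and lower its empty orbital. It expected only a mild pull from the aryl ring through the methylene. The forecaster thought the compact fluoromethyl group would take up the endo arrangement with little trouble, while the benzyl group would cost some organization. The forecaster concluded that the fluoro member should have the lower barrier, and it guessed a size for the gap.

Energies are given in electronic energy at ωB97M-V/def2-TZVP//B3LYP-D3(BJ)/def2-SVP in the gas phase and a barrier is counted from the separated molecules, unless something else is named. The blind forecast that the fluoro member would have the lower barrier holds: the barrier in electronic energy above the separated molecules at ωB97M-V/def2-TZVP//B3LYP-D3(BJ)/def2-SVP in the gas phase for the fluoro member, 20.7 kcal/mol, is lower than that for the 3-fluorophenyl member, 22.6 kcal/mol. As for the size of the gap, the blind forecast of 2.0 kcal/mol for the gap by which the fluoro member would lie below the other, both barriers taken in electronic energy above the separated molecules at ωB97M-V/def2-TZVP//B3LYP-D3(BJ)/def2-SVP in the gas phase, came out 0.1 kcal/mol too large, which counts as a hit. Set side by side, the barrier in electronic energy above the separated molecules at ωB97M-V/def2-TZVP//B3LYP-D3(BJ)/def2-SVP in the gas phase of the 3-fluorophenyl member lies 1.9 kcal/mol above that of the fluoro member.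

Now the transition states. The changed group stands next to C8. The bond to ask about is C3-C8, then C7-O6 at the oxygen end of the aldehyde. The bond orders are of Wiberg's kind, in the IAO basis, at B3LYP-D3(BJ)/def2-SVP. On the progress of the bonds, the two members are about the same in the mean share of their change in bond order that the two forming bonds have made, the share of its change in bond order that C3-C8 has made, the share of its change in bond order that C7-O6 has made and the synchronicity, all at the transition state. Within each member, at the transition state of the fluoro member, C7-O6 is less advanced than C3-C8, and at the transition state of the 3-fluorophenyl member, C7-O6 is less advanced than C3-C8. Along the path, the transition state is central in both members.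

At the end of the step, the reaction energy in electronic energy between the separate, relaxed molecules of the two sides at ωB97M-V/def2-TZVP//B3LYP-D3(BJ)/def2-SVP in the gas phase for the fluoro member, -6.5 kcal/mol, is lower than that for the 3-fluorophenyl member, -4.5 kcal/mol. Finally, for the barriers, the barrier in electronic energy above the separated molecules at B3LYP-D3(BJ)/def2-SVP in the gas phase for the fluoro member, 18.2 kcal/mol, and that for the 3-fluorophenyl member, 18.3 kcal/mol, are about the same.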